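What sits on the atoms that must react? The reaction as drawn is `[CH2:3]=[N+:7]=[N-:4].C[C:9]#[C:6]c1ncco1>>C[C:9]1=[C:6](c2ncco2)[CH2:3][N:7]=[N:4]1`. C6 carries the oxazole ring and C9 carries a methyl group. The methylene end C3 is bonded to N7, and N7 to the terminal N4. C3-C6 forms and N4-C9 forms, so a ring of five atoms closes. As drawn, from left to right, this step is a 1,3-dipolar cycloaddition of a diazo compound to an alkyne.

How hard should this closure be? The forecaster reasoned that the oxazole ring should make C6 the better target for the nucleophilic carbon end of the dipole, and that the barrier should lie beneath that of an unactivated alkyne. It reasoned that an internal alkyne with two substituents should pay a price against a terminal one. The lost conjugation between triple bond and oxazole ring would add a further cost. And what should the step release? The forecaster reasoned that two pi bonds would be traded for two sigma bonds. It expected the new double bonds of the ring and the conjugation of the oxazole ring with the ring alkene to add to the gain.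

Any number needs its terms fixed, and here they are: what follows is electronic energy at ωB97M-V/def2-TZVP on geometries from B3LYP-D3(BJ)/def2-SVP in the gas phase, with each barrier counted from the complex of the two partners, wherever nothing else is named. The calculation places the saddle point at a barrier of 17.8 kcal/mol above the complex of the two partners, in electronic energy at ωB97M-V/def2-TZVP//B3LYP-D3(BJ)/def2-SVP in the gas phase. The blind forecast of 18.0 kcal/mol for the barrier in electronic energy above the complex of the two partners at ωB97M-V/def2-TZVP//B3LYP-D3(BJ)/def2-SVP in the gas phase came out 0.2 kcal/mol too high, which counts as a hit.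

Is that the only figure that deserves the name of barrier? Adding zero-point motion brings a barrier of 18.3 kcal/mol above the complex of the two partners, in electronic energy with zero-point energy at ωB97M-V/def2-TZVP//B3LYP-D3(BJ)/def2-SVP in the gas phase. Enthalpy comes to a barrier of 17.2 kcal/mol above the complex of the two partners, in enthalpy at ωB97M-V/def2-TZVP//B3LYP-D3(BJ)/def2-SVP in the gas phase. What of free energy? The harmonic treatment yields a barrier of 21.1 kcal/mol above the complex of the two partners, in free energy (harmonic, 1 atm) at ωB97M-V/def2-TZVP//B3LYP-D3(BJ)/def2-SVP in the gas phase. The treatment of the low modes has to be asked about next, and it yields a barrier of 19.9 kcal/mol above the complex of the two partners, in free energy (low modes after Grimme, 1 atm) at ωB97M-V/def2-TZVP//B3LYP-D3(BJ)/def2-SVP in the gas phase. The standard state is the fixed reference concentration assigned to each dissolved species, and a free energy for such species refers to that concentration. On that footing the harmonic treatment stands at a barrier of 21.1 kcal/mol above the complex of the two partners, in free energy (harmonic, 1 M) at ωB97M-V/def2-TZVP//B3LYP-D3(BJ)/def2-SVP in the gas phase. The low-mode treatment stands at a barrier of 19.9 kcal/mol above the complex of the two partners, in free energy (low modes after Grimme, 1 M) at ωB97M-V/def2-TZVP//B3LYP-D3(BJ)/def2-SVP in the gas phase.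

Does the figure depend on the method, with the geometries left alone? The barrier in electronic energy above the complex of the two partners in the gas phase, always with the saddle point and the minima on both sides as optimised at B3LYP-D3(BJ)/def2-SVP, comes to 17.6 kcal/mol at B3LYP-D3(BJ)/def2-SVP, 18.3 kcal/mol at B3LYP/6-31G(d), 17.3 kcal/mol at M06-2X/6-311+G(d,p), 18.4 kcal/mol at M06-2X/def2-TZVP and 17.8 kcal/mol at ωB97M-V/def2-TZVP. Set against the level that supplied the geometries, from B3LYP-D3(BJ)/def2-SVP to B3LYP/6-31G(d)//B3LYP-D3(BJ)/def2-SVP the barrier, counted from the complex of the two partners, moves by 0.7 kcal/mol: the two values count as about the same; both barriers are in electronic energy in the gas phase. Next in the series, from B3LYP-D3(BJ)/def2-SVP to M06-2X/6-311+G(d,p)//B3LYP-D3(BJ)/def2-SVP the barrier, counted from the complex of the two partners, moves by 0.3 kcal/mol: the two values count as about the same; both barriers are in electronic energy in the gas phase. Finally, from B3LYP-D3(BJ)/def2-SVP to M06-2X/def2-TZVP//B3LYP-D3(BJ)/def2-SVP the barrier, counted from the complex of the two partners, moves by 0.8 kcal/mol: the two values count as about the same; both barriers are in electronic energy in the gas phase.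

Where does the step lead? The geometry level reports a reaction energy of -50.7 kcal/mol between the minima at the two ends of the path, in electronic energy at B3LYP-D3(BJ)/def2-SVP in the gas phase. The step reaches a reaction energy of -55.7 kcal/mol between the minima at the two ends of the path, in electronic energy at ωB97M-V/def2-TZVP//B3LYP-D3(BJ)/def2-SVP in the gas phase. The blind forecast of -45.0 kcal/mol for the reaction energy in electronic energy between the minima at the two ends of the path at ωB97M-V/def2-TZVP//B3LYP-D3(BJ)/def2-SVP in the gas phase came out 10.7 kcal/mol too high.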